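A: The forecaster could see the structures, the bonds that change and the question asked, but it could see no number of the calculation. The step as drawn is `C[C@H](C[S@+:4](c1ccccc1/N=C/c1c([O-])ccc2ccccc12)[O-:9])c1ccccc1.[CH3:6][Br:3]>>C[C@H](C[S@+:4](c1ccccc1/N=C/c1c([O-])ccc2ccccc12)[O:9][CH3:6])c1ccccc1.[Br-:3]`.

B: What can anyone read off that drawing?

A: S4 carries a positive charge and O9 a negative one. A second negative charge sits on the oxygen of the naphthalene ring, which an imine joins to the benzene ring on S4. O9-C6 forms and C6-Br3 breaks. In kind, the step is a displacement of halide from an alkyl halide by an anion.

B: How did the forecaster reason toward a barrier?

A: The forecaster reasoned that the positive sulfur next to O9 would make O9 a modest nucleophile. It argued that nothing would stabilise the departing bromide. The forecaster thought that the new separation of charge should make the step uphill. The forecaster expected the remote ring oxygen to raise the electron density on O9 through the imine. It concluded that the barrier should lie below that of a simple neutral sulfoxide but above that of a true anionic nucleophile.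

B: And the shape of the transition state?

A: The forecaster reasoned that an uphill step should have a late transition state. It expected C6-Br3 to be well stretched, with much of the negative charge on bromine. It expected O9-C6 to be fairly advanced but clearly longer than a finished bond.

B: Now the calculation. What stands behind its numbers?

A: Behind both geometries and energies stands a neural network potential, OrbMol v2. Barriers start from the complex of the two partners, as gas-phase free energy (1 atm, 298 K, low modes after Grimme), if nothing else is said.

B: How high is the step?

A: This step has a barrier that comes to 24.8 kcal/mol, and the blind forecast of 26.0 kcal/mol for the barrier proved 1.2 kcal/mol too high. The path started from one initial conformer.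

B: What do the bond orders mean here?

A: GFN2-xTB yielded the Wiberg bond orders and the charges.

B: Then what does the saddle point look like?

A: Its geometry has an angle O9-C6-Br3 of 176° in the transition structure. Its bonds carry a bond order of 0.43 for O9-C6 in the transition state, a bond order of 0.46 for C6-Br3 and a bond order of 1.48 for S4-O9.

B: And the lengths, taking the forming bond O9-C6?

A: For this bond the computation yields O9-C6 at 1.48 Å at the product end of the path, beside an O9-C6 separation of 1.86 Å at the transition state. The forecast of 1.95 Å for O9-C6 came out 0.09 Å too long.

B: What about the bond to bromine?

A: The optimised structures have C6-Br3 measuring 1.95 Å at the path's reactant end, beside a C6-Br3 separation of 2.57 Å at the saddle point. The guess of 2.45 Å for C6-Br3 turned out 0.12 Å too short. The potential aims to copy ωB97M-V in def2-TZVPD.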